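`C[CH:5]=[N+:9]=[N-:3].CC[C:7]#[C:4]C`

What does putting a methoxy group in place of the ethyl group do to this ring closure, and where does it show at the transition state?

The single change is the group on C7. In the ethyl member that carbon carries an ethyl group, as the reaction drawn here has it: `C[CH:5]=[N+:9]=[N-:3].CC[C:7]#[C:4]C>>CC[C:7]1=[C:4](C)[N:3]=[N:9][C@H:5]1C`. In the methoxy member the partner with the triple bond is `CO[C:7]#[C:4]C`, with a methoxy group on C7, and the other partner, `C[CH:5]=[N+:9]=[N-:3]`, is the same molecule in both. Read the drawing with care. C5-C7 forms and N3-C4 forms in the same step, and the atoms C5, N9, N3, C4 and C7 make up the new ring of five atoms. The varied group sits directly on an atom that gains a bond, and C4, the other end of the triple bond, gains the second new bond.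

That leaves three things open. How high is the barrier in each member? How long is each new bond at the transition state? How does the step end?

Start with the barrier, and with what the energies mean: energies are given in electronic energy at ωB97M-V/def2-TZVP//B3LYP-D3(BJ)/def2-SVP in the gas phase and a barrier is counted from the separated molecules, unless something else is named. For this pair, from the ethyl member to the methoxy member the barrier in electronic energy above the separated molecules at ωB97M-V/def2-TZVP//B3LYP-D3(BJ)/def2-SVP in the gas phase goes down by 3.7 kcal/mol, from 17.3 kcal/mol to 13.6 kcal/mol. A second view comes from the energies of the geometry optimisation themselves: the barrier in electronic energy above the separated molecules at B3LYP-D3(BJ)/def2-SVP in the gas phase for the ethyl member, 14.1 kcal/mol, is higher than that for the methoxy member, 10.7 kcal/mol.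

Now look at each transition state, bond by bond. C7 carries the changed group, and its new partner is C5. C5-C7 at the transition state of the ethyl member, 2.27 Å, is longer than that bond at the transition state of the methoxy member, 2.21 Å. Then comes N3-C4, the new bond at C4, the neighbour of C7. N3-C4 at the transition state of the ethyl member, 2.34 Å, is shorter than that bond at the transition state of the methoxy member, 2.48 Å.

Lengths tell one part of the story, and bond orders tell another: by bond order is meant the Wiberg bond order in the IAO basis, at B3LYP-D3(BJ)/def2-SVP. How far have the two new bonds come in each member? The mean share of their change in bond order that the two forming bonds have made at the transition state of the ethyl member, 26%, and that at the transition state of the methoxy member, 23%, are about the same, and the transition state is early in both members. How evenly do C5-C7 and N3-C4 change? The synchronicity at the transition state of the methoxy member, 0.78, is smaller than that at the transition state of the ethyl member, 0.87.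

The step ends in the ring, `CC[C:7]1=[C:4](C)[N:3]=[N:9][C@H:5]1C` for the ethyl member and `CO[C:7]1=[C:4](C)[N:3]=[N:9][C@H:5]1C` for the methoxy member, with a double bond between C7 and C4 and another between N3 and N9. For the two ends of the path, the reaction energy in electronic energy between the separate, relaxed molecules of the two sides at ωB97M-V/def2-TZVP//B3LYP-D3(BJ)/def2-SVP in the gas phase for the ethyl member, -58.2 kcal/mol, is higher than that for the methoxy member, -66.3 kcal/mol.

Which bond distance at the transition state goes along with the barrier in this pair?

In this pair the lower barrier in electronic energy above the separated molecules at ωB97M-V/def2-TZVP//B3LYP-D3(BJ)/def2-SVP in the gas phase goes with the longer N3-C4 distance at the transition state.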